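`COc1cn(C)[c:9]([N:8]=[N+:3]=[N-:2])[n:5]1>>COc1cn(C)[c:9]2[n:8][n:3][n:2][n:5]12` and `Cn1cc(OC(F)(F)F)[n:5][c:9]1[N:8]=[N+:3]=[N-:2]>>Cn1cc(OC(F)(F)F)[n:5]2[c:9]1[n:8][n:3][n:2]2`

One class holds both reactions shown: taken from left to right as drawn, either one is an azide-tetrazole ring closure.

A single group separates the two reactions: the methoxy member bears a methoxy group where the trifluoromethoxy member bears a trifluoromethoxy group, with three fluorine atoms in place of the three hydrogens on the group's carbon. On the left-hand side of each reaction stands a monocyclic azide: a five-membered ring that contains N5 and C9, with C9 joined to the open chain N8, N3, N2. The drawing places a positive formal charge on N3 and a negative one on N2. On the right-hand side of each reaction stands a fused bicycle, with the open chain and both formal charges gone. One bond forms in both reactions, N5-N2, and it closes a second five-membered ring of C9, N8, N3, N2 and N5. This ring shares C9 and N5 with the first, and N5 ends up with three ring bonds. No bond between the labelled atoms breaks. C9-N8 gains double-bond character. The changed group is attached through its oxygen to the unlabelled ring carbon bonded to N5, so on both sides of each reaction it sits next to an atom whose bonds change.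

The reaction energies compared are electronic ones, for the gas phase; right-hand side less left-hand side, taken between the reactant and the product, each at its lowest located minimum: that is either member's reaction energy; two reaction energies within 1.0 kcal/mol of each other are too close to call; otherwise the more negative one is named as the lower; structures are not part of the comparison: reactants and products are those optimised at B3LYP-D3(BJ)/def2-SVP for both levels.

For the reaction energy at B3LYP-D3(BJ)/def2-SVP the calculation returns 15.4 kcal/mol for the methoxy member and 17.4 kcal/mol for the trifluoromethoxy member; the difference comes to 2.0 kcal/mol, and the lower value belongs to the methoxy member.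

The methoxy member's reaction energy at B3LYP-D3(BJ)/def2-TZVP amounts to 15.2 kcal/mol, the trifluoromethoxy member's to 17.0 kcal/mol; the two differ by 1.8 kcal/mol, with the methoxy member the lower.

On paper, the trifluoromethoxy member's reaction forwards and the methoxy member's backwards add up to an exchange, whose energy is the trifluoromethoxy member's reaction energy less the methoxy member's.

The methoxy member's reaction energy shifts by -0.2 kcal/mol between B3LYP-D3(BJ)/def2-SVP and B3LYP-D3(BJ)/def2-TZVP; the trifluoromethoxy member's shifts by -0.4 kcal/mol; the difference reads +2.0 kcal/mol at B3LYP-D3(BJ)/def2-SVP and +1.8 kcal/mol at B3LYP-D3(BJ)/def2-TZVP and so changes by 0.2 kcal/mol.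

Within the class (447 counted pairs from 391 reactions), 0.1 kcal/mol is the median size of a difference's change, 0.1 kcal/mol that of a reaction energy's shift; in eight pairs out of ten the change is 0.3 kcal/mol or less; a lower member can be named at B3LYP-D3(BJ)/def2-SVP in 162 pairs: at B3LYP-D3(BJ)/def2-TZVP the same member is lower in 153, the other in none, and the call is too close in 9; this pair is one of the pairs counted for the class.

If a pair is a new one of this class, take the difference at B3LYP-D3(BJ)/def2-TZVP to be its value at B3LYP-D3(BJ)/def2-SVP: within 0.3 kcal/mol of that value eight times out of ten; in 153 of the 162 ranked pairs the lower member stays the same; single reaction energies are shifted no more than differences in this class: 0.1 kcal/mol against 0.1 kcal/mol in the median; whether either level is right in itself, these counts do not say.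

The rule, applied to this pair, misses by 0.2 kcal/mol, within the 0.3 kcal/mol allowed; the ranking is the same both times: the methoxy member lies lower at B3LYP-D3(BJ)/def2-SVP and at B3LYP-D3(BJ)/def2-TZVP.

How often such an estimate holds was counted on some computed cases of the class; for further cases it may hold less often.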